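`[CH2:9]=[N+:6]=[N-:4].COc1ccc([C:8]#[CH:1])cc1`

Five atoms make up the ring in which the bonds change: C9, N6 and N4 of the diazo compound, and C8 and C1 of the alkyne. The step as drawn is `[CH2:9]=[N+:6]=[N-:4].COc1ccc([C:8]#[CH:1])cc1>>COc1ccc([C:8]2=[CH:1][N:4]=[N:6][CH2:9]2)cc1`. As drawn, from left to right, this step is a 1,3-dipolar cycloaddition of a diazo compound to an alkyne.

The left-hand partner, `[CH2:9]=[N+:6]=[N-:4]`, is a chain of three atoms. C9 is a methylene carbon, N6 is the central nitrogen with a formal positive charge, and N4 is the terminal nitrogen with a formal negative charge. The right-hand partner, `COc1ccc([C:8]#[CH:1])cc1`, has its triple bond between C8 and C1. C1 carries the one hydrogen of that unit, and C8 carries the benzene ring, which has a methoxy group in the para position. The drawn product is `COc1ccc([C:8]2=[CH:1][N:4]=[N:6][CH2:9]2)cc1`. Its new ring has five members, three carbons and two nitrogens, and it carries no formal charges. In that ring C8 is joined to C9 and to C1, and N6 stands between N4 and C9. Reading the labels across, two bonds form, C9-C8 and N4-C1. C9-N6 drops to a single bond. C8-C1 is triple in the alkyne and double in the ring, and N6-N4 is drawn double on both sides. What the drawings leave open is the path between the two ends.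

By bond order is meant the Wiberg bond order in the IAO basis, by charge the IAO charge. Here the level is B3LYP-D3(BJ)/def2-SVP in the gas phase, energies are told in electronic energy and a barrier is measured from the complex of the two partners, save where something else is named. The atoms to look at along the path are the pairs of the two new bonds, C9 with C8 and N4 with C1. 4% into the stretch of the path in which the bonds change, the electronic energy at B3LYP-D3(BJ)/def2-SVP in the gas phase stands at 12.4 kcal/mol above the complex of the two partners; C9-C8 is 2.63 Å long (bond order 0.07), N4-C1 is 2.57 Å long (0.06).

Where does the transition state lie? 32% of the stretch of the path in which the bonds change lies before the transition state. How high does it stand? The calculation finds a barrier that comes to 19.5 kcal/mol in electronic energy above the complex of the two partners at B3LYP-D3(BJ)/def2-SVP in the gas phase. Beside it stands a barrier that comes to 21.5 kcal/mol in electronic energy above the complex of the two partners at ωB97M-V/def2-TZVP//B3LYP-D3(BJ)/def2-SVP in the gas phase. How far have the two new bonds come at this saddle point? At the transition state the two forming bonds stand, on average, at 26% of their change in bond order; under 40% counts as early and over 60% as late, so it is early; the per cent of the stretch measures something else, the place on the way. The path runs in one stage.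

Toward the close of the stretch, C9-C8 and N4-C1 are again the bonds to read. 99% into the stretch of the path in which the bonds change, the electronic energy at B3LYP-D3(BJ)/def2-SVP in the gas phase stands at 40.8 kcal/mol below the complex of the two partners; C9-C8 is 1.53 Å long (bond order 0.99), N4-C1 is 1.53 Å long (1.04). The point at 99% of that stretch is not the path's end: its energy stands 10.7 kcal/mol above the minimum at the product end of the path. The step comes out with a -51.5 kcal/mol reaction energy in electronic energy between the minima at the two ends of the path at B3LYP-D3(BJ)/def2-SVP in the gas phase.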